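Notes to self, groups at the reacting atoms straight off the drawing: `C[N+:8](=[CH2:7])[N-:9]C(=O)c1ccccc1.FC(F)(F)[C:2]#[CH:3]>>C[N:8]1[CH2:7][C:2](C(F)(F)F)=[CH:3][N:9]1C(=O)c1ccccc1`.

The step drawn here, read from left to right, is a 1,3-dipolar cycloaddition of an azomethine imine to an alkyne.

Start with the azomethine imine, `[CH2:7]=[N+:8](C)[N-:9]C(=O)c1ccccc1`. Its three reacting-end atoms run C7, N8, N9. C7 is a methylene end with two hydrogens, double-bonded to N8. N8 carries a methyl group and the formal positive charge. N9 carries the formal negative charge and a benzoyl group, attached through the carbonyl carbon. The other molecule, `[CH:3]#[C:2]C(F)(F)F`, is a terminal alkyne: C2 carries the trifluoromethyl group, C3 carries one hydrogen, and a triple bond joins them.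

Which end goes where reads off the labels. C7-C2 forms, joining the methylene end to the carbon with the trifluoromethyl group. N9-C3 forms, joining the benzoyl-bearing nitrogen to the carbon with the hydrogen. C7-N8 drops to a single bond, and C2-C3 drops to a double bond. What `C[N:8]1[CH2:7][C:2](C(F)(F)F)=[CH:3][N:9]1C(=O)c1ccccc1` has that neither starting molecule had is an uncharged five-membered ring, with N8 and N9 as neighbours in it.

Gas phase, electronic energies, barriers from the separated molecules; the geometries come from B3LYP-D3(BJ)/def2-SVP.

From B3LYP/def2-SVP to B3LYP-D3(BJ)/def2-SVP this step's barrier goes from 10.2 kcal/mol to 2.0 kcal/mol: by -8.2 kcal/mol.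

Eight of ten of the 54 steps of its class computed alike show a move between -9.3 kcal/mol and -6.8 kcal/mol, with a median of -7.6 kcal/mol: this step lies inside that span.

What carries over to a next step computed alike is the barrier at B3LYP/def2-SVP plus the class's median, with an allowance of 1.7 kcal/mol, as an estimate of the barrier at B3LYP-D3(BJ)/def2-SVP: eight of ten or more of the counted steps lay inside.

If nothing is added, this step's barrier at B3LYP/def2-SVP is 8.2 kcal/mol off the one at B3LYP-D3(BJ)/def2-SVP; the sum with the median, 2.6 kcal/mol, is 0.6 kcal/mol off, within the allowance.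

This step is not among the 54 steps counted.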